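The reactant side shows two molecules: an imine whose doubly bonded carbon carries one hydrogen and a methyl group, and a chain of three nitrogen atoms whose middle nitrogen bears one hydrogen and two amino groups.

`[H]/N=[CH:6]\[CH3:2].N[NH:8]N>>[CH4:2].[H]/N=[CH:6]\[N:8](N)N`

Two bonds form, C2-H8 and C6-N8; two bonds break, N8-H8 and C2-C6. The reacting atoms close a ring of four atoms at the transition state, and the products as drawn are methane and an imine substituted at carbon by the nitrogen chain. For the path itself, at either end of the path the molecules lie side by side in one complex.

Reactant end of the path, transition state, product end: in that order, the named atoms' IAO charges, at B3LYP-D3(BJ)/def2-SVP, in e: H8 0.25, 0.29, 0.13; N8 -0.23, 0.04, -0.03; C6 0.08, 0.11, 0.11; C2 -0.42, -0.74, -0.54.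

C2 is the methyl carbon, bonded in the drawing to three hydrogens and to the imine carbon; in the calculation, C2 is more negative at the transition state than at either end of the path: by 0.32 e than at the reactant end, by 0.20 e than at the product end. N8 is the middle nitrogen of the chain, flanked by the two amino groups and carrying the hydrogen H8; the largest shift toward positive charge among the named atoms on the way to the transition state is N8's: 0.27 e. Taken together, the named atoms bear more charge, whatever its sign, at the transition state than at either end of the path.

Again reactant end, transition state, product end of the path: the Wiberg orders (IAO basis, at B3LYP-D3(BJ)/def2-SVP) of the bonds that change: C2-H8 0.00, 0.19, 0.98; C6-N8 0.02, 0.77, 1.13; N8-H8 0.91, 0.64, 0.00; C2-C6 1.04, 0.34, 0.00.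

C6-N8 joins the imine carbon to the middle nitrogen, and C2-H8 joins the methyl carbon to the hydrogen that the drawing places on that nitrogen; of the bonds that form or break, C6-N8, which forms, has come furthest at the transition state, 68% of its change in bond order, and C2-H8, which forms, least, 19%. Added up over the changing bonds that end at one atom, the Wiberg orders at the reactant end of the path, at the transition state and at the product end come to: C2 (C2-H8 and C2-C6): 1.04, 0.53, 0.98, lowest at the transition state; N8 (C6-N8 and N8-H8): 0.93, 1.41, 1.13, highest at the transition state. Of every 100 named atoms, in the steps computed for this set as this one was, that have two or more changing bonds and are more negative at the transition state than at either end of the path, the sum of these bonds' orders is lowest at the transition state, by 0.10 or more against both ends, in 95, neither lowest nor highest by that much in 5, and highest in 0; C2 is one of the 95 with the lowest sum at the transition state. For the exchange of the methyl group at C6 against the nitrogen chain, the computed path has a 74.0 kcal/mol barrier in electronic energy above the separated molecules at ωB97M-V/def2-TZVP//B3LYP-D3(BJ)/def2-SVP in the gas phase.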